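The reactant `C=C(C)C(N)C(=C)N` is an acyclic diene whose two terminal methylene groups are joined through one saturated carbon. With labels it reads `C[C:6](=[CH2:2])[CH:3](N)[C:5](N)=[CH2:1]`. C3 is that saturated carbon; it bears an amino group and is bonded to both C6 and C5. C6 carries a methyl group and the methylene C2. C5 carries a second amino group and the methylene C1, and H1 is one of the hydrogens on C1.

The products are `C[C:6]([CH3:2])=[CH:3]N` and `N[C:5]#[CH:1]`. Reading the two sides against each other gives the changes. C2-H1 forms. H1-C1 breaks, and C3-C5 breaks as well, which parts the skeleton into two fragments. C2-C6 drops to a single bond, C6-C3 rises to a double bond, and C1-C5 rises to a triple bond. At the saddle point the reacting atoms C1, H1, C2, C6, C3 and C5 form a ring of six atoms.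

The saddle point and the minima on both sides of it were optimised at B3LYP-D3(BJ)/def2-SVP in the gas phase; every other level treated below is a single point on those structures. Two questions remain open once the bonds have been named. How high is the barrier of this fragmentation? By how much does that number differ from one level to another?

As to the convention for the energies, barriers are counted from the minimum at the reactant end of the path; unless something else is named they are given in electronic energy, in the gas phase, at B3LYP-D3(BJ)/def2-SVP. For the barrier itself, keeping the structures of the saddle point and of the minima on both sides as B3LYP-D3(BJ)/def2-SVP gave them, the barrier in electronic energy above the minimum at the reactant end of the path in the gas phase is 67.3 kcal/mol at B3LYP-D3(BJ)/def2-SVP, 68.0 kcal/mol at B3LYP/def2-SVP, 71.3 kcal/mol at M06-2X/def2-TZVP and 73.7 kcal/mol at ωB97M-V/def2-TZVP.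

The reaction energies form a separate set. The geometry's own level yields a reaction energy in electronic energy between the minima at the two ends of the path at B3LYP-D3(BJ)/def2-SVP in the gas phase that comes to 31.4 kcal/mol. Next stands a reaction energy in electronic energy between the minima at the two ends of the path at B3LYP/def2-SVP//B3LYP-D3(BJ)/def2-SVP in the gas phase that comes to 29.5 kcal/mol. The third level returns a reaction energy in electronic energy between the minima at the two ends of the path at M06-2X/def2-TZVP//B3LYP-D3(BJ)/def2-SVP in the gas phase that comes to 30.2 kcal/mol. The fourth entry is a reaction energy in electronic energy between the minima at the two ends of the path at ωB97M-V/def2-TZVP//B3LYP-D3(BJ)/def2-SVP in the gas phase that comes to 32.5 kcal/mol.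

What remains is the shift of the barrier against the level of the geometry, taken in the same sequence of levels. Set against B3LYP-D3(BJ)/def2-SVP, B3LYP/def2-SVP//B3LYP-D3(BJ)/def2-SVP moves the barrier, counted from the minimum at the reactant end of the path, by 0.7 kcal/mol, which counts as about the same, both in electronic energy in the gas phase. Set against B3LYP-D3(BJ)/def2-SVP, M06-2X/def2-TZVP//B3LYP-D3(BJ)/def2-SVP raises the barrier, counted from the minimum at the reactant end of the path, by 4.0 kcal/mol, both in electronic energy in the gas phase. Set against B3LYP-D3(BJ)/def2-SVP, ωB97M-V/def2-TZVP//B3LYP-D3(BJ)/def2-SVP raises the barrier, counted from the minimum at the reactant end of the path, by 6.5 kcal/mol, both in electronic energy in the gas phase.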